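A: Start with the simple case, `C[C:6](C)=[O+:2][O-:7]>>C[C:6]1(C)[O:2][O:7]1`. C6 carries two methyl groups and a double bond to O2, which bears a positive charge. O2 in turn carries the terminal O7, which bears a negative charge.

B: And the other one?

A: Here it is: `COC(=O)CC[C:6](CCC(=O)OC)=[O+:2][O-:7]>>COC(=O)CC[C:6]1(CCC(=O)OC)[O:2][O:7]1`. The three reacting atoms are the same. One hydrogen of each methyl group has given way to a (methoxycarbonyl)methyl group. The change therefore sits one carbon out from C6, on both arms, and two methylene carbons separate C6 from each ester carbon. We can call these two the hydrogen member and the (methoxycarbonyl)methyl member.

B: What must happen to the reacting atoms?

A: C6-O7 forms, and C6-O2 drops to a single bond. The product as drawn holds a three-membered ring.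

B: What would one expect from the structures alone?

A: The forecaster reasoned that the inductive pull of the esters would be weak through two saturated carbons. It expected each flexible chain to fold back and bring its polar ester close to the charged reactant. That folding should stabilise the open reactant more than the compact, less polar transition state. The forecaster argued that this would show up directly in the barrier of the ester member. The forecaster concluded that the hydrogen member would have the lower barrier. It guessed a size for that gap as well.

B: Now the barriers.

A: Barriers are counted from the reactant at its lowest located minimum; unless something else is named they are given in electronic energy, in the gas phase, at ωB97M-V/def2-TZVP//B3LYP-D3(BJ)/def2-SVP. The blind forecast that the hydrogen member would have the lower barrier does not hold: the barrier in electronic energy above the reactant at its lowest located minimum at ωB97M-V/def2-TZVP//B3LYP-D3(BJ)/def2-SVP in the gas phase for the (methoxycarbonyl)methyl member, 19.5 kcal/mol, is lower than that for the hydrogen member, 21.1 kcal/mol.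

B: And the size of that gap?

A: The barrier in electronic energy above the reactant at its lowest located minimum at ωB97M-V/def2-TZVP//B3LYP-D3(BJ)/def2-SVP in the gas phase of the (methoxycarbonyl)methyl member lies 1.6 kcal/mol below that of the hydrogen member. The blind forecast of 2.0 kcal/mol for the gap by which the hydrogen member would lie below the other, both barriers taken in electronic energy above the reactant at its lowest located minimum at ωB97M-V/def2-TZVP//B3LYP-D3(BJ)/def2-SVP in the gas phase, came out 3.6 kcal/mol too large.

B: Next the transition states. The change stands next to C6, and C6-O7 is the bond that forms there. How long is it in each member?

A: C6-O7 at the transition state of the hydrogen member, 2.01 Å, and that bond at the transition state of the (methoxycarbonyl)methyl member, 2.03 Å, are about the same.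

B: How far along the step do those structures stand?

A: By bond order is meant the Wiberg bond order in the IAO basis, at B3LYP-D3(BJ)/def2-SVP. The transition state is early in both members.

B: Where does the step end?

A: With both rings closed, the reaction energy in electronic energy between the separate, relaxed molecules of the two sides at ωB97M-V/def2-TZVP//B3LYP-D3(BJ)/def2-SVP in the gas phase for the hydrogen member, -23.1 kcal/mol, and that for the (methoxycarbonyl)methyl member, -23.2 kcal/mol, are about the same.

B: And the barriers at the level used for the geometries?

A: There, the barrier in electronic energy above the reactant at its lowest located minimum at B3LYP-D3(BJ)/def2-SVP in the gas phase for the hydrogen member, 23.7 kcal/mol, and that for the (methoxycarbonyl)methyl member, 22.7 kcal/mol, are about the same.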